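One group separates `C#CCc1ccccc1F` from `C#CCc1ccc(OC)cc1`: the methylene carbon of the first bears a 2-fluorophenyl ring, that of the second a 4-methoxyphenyl ring. The rest of each alkyne is the same, and each meets the same partner, `CSO`.

What happens to the atoms? For the 2-fluorophenyl member the step is drawn as `Fc1ccccc1C[C:8]#[CH:4].C[S:1][OH:7]>>C[S@:1](/[CH:4]=[CH:8]/Cc1ccccc1F)=[O:7]`. Two bonds form, C4-S1 and C8-H7, and one breaks, O7-H7. The hydrogen H7 leaves O7 and ends on C8, while S1 attaches to the terminal carbon C4. The ring takes part in none of this. The methylene carbon stands between the ring and C8, and C4 lies one bond beyond C8. The change therefore sits away from every atom that gains or loses a bond.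

Does a change at that position reach the barrier, and does it reach the bonds at the transition state? Does it touch the energy of the product? The barrier comes up for answer here. What follows is electronic energy at ωB97M-V/def2-TZVP on geometries from B3LYP-D3(BJ)/def2-SVP in the gas phase, with each barrier counted from the complex of the two partners, wherever nothing else is named. In the calculation, going from the 2-fluorophenyl member to the 4-methoxyphenyl member raises the barrier in electronic energy above the complex of the two partners at ωB97M-V/def2-TZVP//B3LYP-D3(BJ)/def2-SVP in the gas phase by 1.2 kcal/mol, from 23.1 kcal/mol to 24.3 kcal/mol.

Now to each transition state. By bond order is meant the Wiberg bond order in the IAO basis, at B3LYP-D3(BJ)/def2-SVP. The methylene that bears the ring is bonded to C8, and the hydrogen arriving at C8 comes from O7. How do C8-H7 and O7-H7 compare within each member? At the transition state of the 2-fluorophenyl member, O7-H7 and C8-H7 are about equally far along. At the transition state of the 4-methoxyphenyl member, O7-H7 and C8-H7 are about equally far along.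

That leaves C4-S1, at the end of the alkyne away from the ring, and the comparison of the two members bond by bond. How long is each bond, and how much of its change has each made? The two members are about the same in the C8-H7 distance, the C4-S1 distance, the O7-H7 distance, the share of its change in bond order that C8-H7 has made, the share of its change in bond order that C4-S1 has made and the share of its change in bond order that O7-H7 has made, all at the transition state.

Where does each step end? The products are `C[S@@:1](=[O:7])/[CH:4]=[CH:8]/Cc1ccccc1F` and `COc1ccc(C/[CH:8]=[CH:4]/[S@:1](C)=[O:7])cc1`. In both, S1 carries a double bond to O7 and sits on C4, and C8-C4, drawn triple in the alkyne, stands double. Between these two ends of the path, the reaction energy in electronic energy between the minima at the two ends of the path at ωB97M-V/def2-TZVP//B3LYP-D3(BJ)/def2-SVP in the gas phase for the 2-fluorophenyl member, -24.0 kcal/mol, is lower than that for the 4-methoxyphenyl member, -22.7 kcal/mol.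

One pair of barriers remains, from the method that produced the geometries. The 2-fluorophenyl member has a barrier of 20.6 kcal/mol in electronic energy above the complex of the two partners at B3LYP-D3(BJ)/def2-SVP in the gas phase for the 2-fluorophenyl member. The 4-methoxyphenyl member has a barrier of 20.7 kcal/mol in electronic energy above the complex of the two partners at B3LYP-D3(BJ)/def2-SVP in the gas phase for the 4-methoxyphenyl member.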